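In `COC[C@@H:2]1[CH2:6][C:9](=O)[CH2:1]1>>COC[CH:2]=[CH2:1].O=[C:9]=[CH2:6]`, C6-C2 breaks, C1-C9 breaks, C6-C9 rises to a double bond and C2-C1 rises to a double bond. As drawn, from left to right, this step is a [2+2] cycloreversion of a cyclobutanone to a ketene and an alkene.

The starting material, `COC[CH:2]1[CH2:6][C:9](=O)[CH2:1]1`, is a single molecule with a ring of four carbon atoms. Going round the ring, the order is C2, C6, C9, C1 and back to C2. C9 is the carbonyl carbon, with a double bond to oxygen outside the ring. On either side of it stand C6 and C1, two methylene groups, each with two hydrogens. As drawn, these two are the same kind of atom, each lying between C9 and C2, and only the labels tell them apart. C2 stands across the ring from C9. It carries one hydrogen and a methoxymethyl side chain, which is a methylene group joined through an ether oxygen to a methyl group. None of the side chain's atoms has a label, and its bonds are the same on both sides of the arrow.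

C6-C2 and C1-C9 share no atom: they are opposite edges of the ring. The other two edges stay, and each gains a second bond. C6-C9 rises to a double bond in the ketene `[CH2:6]=[C:9]=O`, where C9 now has double bonds on both sides, one to oxygen and one to C6. C2-C1 rises to a double bond in the alkene `[CH2:1]=[CH:2]COC`, where C2 keeps its hydrogen and side chain and C1 is the end methylene. Of the six carbons, the ketene takes two and the alkene four. No hydrogen changes its carbon, and no atom carries a formal charge on either side of the arrow.

Both barriers count from the reactant at its lowest located minimum, at B3LYP-D3(BJ)/def2-SVP, with geometries and harmonic frequencies of that level, as an ideal gas at 298.15 K and 1 atm; in this class one molecule passes through the saddle point. A Gibbs free energy of activation adds to the electronic barrier the changes in zero-point energy, thermal enthalpy and, times minus the temperature, entropy. The barrier goes from 47.6 kcal/mol in electronic energy to 45.8 kcal/mol in free energy: by -1.8 kcal/mol. 44 reactions of the class are counted: their median correction is -1.9 kcal/mol, and four of five run from -2.7 kcal/mol to -1.4 kcal/mol; here it lies inside that range. For a further reaction of the class: its electronic barrier less 1.9 kcal/mol, margin 0.8 kcal/mol: enough in at least four of five counted reactions. For this reaction the median correction gives 45.7 kcal/mol, the computed barrier 45.8 kcal/mol: a gap of 0.1 kcal/mol, inside the margin.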